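`C[C:9](=[O:10])[CH:3]=[C:6]=[O:1].COC[C:7]#[CH:5]>>COC[c:7]1[o:10][c:9](C)[cH:3][c:6](=[O:1])[cH:5]1`

`C[C:9](=[O:10])[CH:3]=[C:6]=[O:1].FC(F)(F)[C:7]#[CH:5]>>C[c:9]1[o:10][c:7](C(F)(F)F)[cH:5][c:6](=[O:1])[cH:3]1`

One class holds both reactions shown: taken from left to right as drawn, either one is a [4+2] cycloaddition of an alpha-oxoketene with an alkyne to a 4H-pyran-4-one.

The methoxymethyl member and the trifluoromethyl member differ in one group, the group on C7. On the left-hand side of each stand two molecules: the alpha-oxoketene, in which C6 is the ketene carbon bearing O1 and C9 the ketone carbon bearing O10, with C3 between them, and an alkyne with the triple bond C7-C5, where C5 carries hydrogen. On the right-hand side stands one molecule, a six-membered ring with one oxygen in it. The ring runs from O10 through C9, C3, C6, C5 and C7 back to O10, and O1 stands outside it on C6. In both reactions the right-hand side has two bonds that the left-hand side lacks, O10-C7 and C6-C5, and no bond between two atoms is gone. O10-C9 drops to a single bond, C3-C6 drops to a single bond and C9-C3 rises to a double bond, while C7-C5 is a double bond on the right-hand side. The changed group stands directly on C7, an atom of the new bond O10-C7: on the left-hand side on an alkyne carbon, on the right-hand side on the ring carbon between O10 and C5.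

Only the level changes; the reaction energies stay electronic and in the gas phase; either member's reaction energy is a difference between the separate, relaxed molecules of the two sides: right-hand side less left-hand side; a difference of 1.0 kcal/mol or less is too close to call; above that, the lower reaction energy is the more negative or less positive one; the four numbers rest on the structures optimised at B3LYP-D3(BJ)/def2-SVP. At B3LYP-D3(BJ)/def2-SVP, -65.6 kcal/mol is computed as the reaction energy of the methoxymethyl member, -66.6 kcal/mol as that of the trifluoromethyl member: a difference of 1.0 kcal/mol, too close to call. For the reaction energy at B3LYP-D3(BJ)/def2-TZVP the calculation returns -57.3 kcal/mol for the methoxymethyl member and -58.4 kcal/mol for the trifluoromethyl member; the two differ by 1.1 kcal/mol, with the trifluoromethyl member the lower. Subtracting the methoxymethyl member's reaction energy from the trifluoromethyl member's gives the energy of a formal exchange: the trifluoromethyl member's reaction forwards, the methoxymethyl member's backwards. From B3LYP-D3(BJ)/def2-SVP to B3LYP-D3(BJ)/def2-TZVP, +8.3 kcal/mol is the shift of the methoxymethyl member's reaction energy and +8.2 kcal/mol that of the trifluoromethyl member's; the difference between the two changes by 0.1 kcal/mol, from -1.0 kcal/mol to -1.1 kcal/mol. From 229 reactions of this class 333 pairs were formed and counted: one reaction energy shifts by 7.8 kcal/mol and a pair's difference by 0.3 kcal/mol (median sizes); in eight pairs out of ten the difference changes by 0.7 kcal/mol at most; a lower member can be named at B3LYP-D3(BJ)/def2-SVP in 217 pairs: at B3LYP-D3(BJ)/def2-TZVP the same member is lower in 210, the other in none, and the call is too close in 7; this pair is one of the pairs counted for the class. In the case of one more pair from this class, no correction is applied: the difference at B3LYP-D3(BJ)/def2-SVP is taken over at B3LYP-D3(BJ)/def2-TZVP, and eight times out of ten that misses by 0.7 kcal/mol or less; of the 217 ranked pairs the ranking survives in 210; single reaction energies are shifted at least twice as much, 7.8 kcal/mol against 0.3 kcal/mol in the median; the accuracy of either level is not what these counts test. In this pair the difference changes by 0.1 kcal/mol, within the rule's 0.7 kcal/mol; at B3LYP-D3(BJ)/def2-SVP no lower member can be named, while at B3LYP-D3(BJ)/def2-TZVP the trifluoromethyl member lies lower.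

How often such an estimate holds was counted on some computed cases of the class; for further cases it may hold less often.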